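`CC(=O)[N-:6]/[N+:8](C)=[N:1]/C(F)F.FC(F)[C:5]#[CH:7]>>CC(=O)[N:6]1[N:8](C)[N:1](C(F)F)[C:5](C(F)F)=[CH:7]1`

`CC(=O)[N-:6]/[N+:8](C)=[N:1]/C(F)F.FC(F)(F)[C:5]#[CH:7]>>CC(=O)[N:6]1[N:8](C)[N:1](C(F)F)[C:5](C(F)(F)F)=[CH:7]1`

Taken from left to right as drawn, the one reaction is a 1,3-dipolar cycloaddition of an azimine to an alkyne and so is the other.

Same in both: the left-hand side holds the azimine `CC(=O)[N-:6]/[N+:8](C)=[N:1]/C(F)F`, three nitrogens in a row, with an acetyl group on N6, a methyl group on N8 and a difluoromethyl group on N1. N6 carries the formal negative charge, N8 the formal positive charge, and N1-N8 is drawn double. Its partner on the left is an alkyne with the triple bond C5-C7; C7 is the terminal carbon and bears a hydrogen. In the difluoromethyl member C5 bears a difluoromethyl group, and in the trifluoromethyl member it bears a trifluoromethyl group.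

Right-hand side of each: one molecule, with a ring of five atoms, N6, N8, N1, C5 and C7. Two bonds form, N1-C5 and N6-C7. No drawn bond is gone outright. N1-N8 drops to a single bond, C5-C7 is drawn double on the right and triple on the left, and the formal charges on N6 and N8 are gone.

The one group changed is the substituent on C5: two fluorines and a hydrogen on its carbon in the difluoromethyl member, three fluorines in the trifluoromethyl member. On both sides it sits directly on C5, an atom whose bonds change. On the left that is an alkyne carbon; on the right it is a ring carbon bonded to N1 and double-bonded to C7.

Reaction energies are ranked with their signs, the more negative being the lower, and not ranked at 1.0 kcal/mol or less apart; reactants and products keep their gas-phase structures, and the solvent model is applied to these in a single-point calculation; right-hand side less left-hand side, taken between the separate, relaxed molecules of the two sides: that is either member's reaction energy; only the medium changes; the reaction energies stay electronic and at B3LYP-D3(BJ)/def2-SVP.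

The reaction energies in the gas phase are -74.9 kcal/mol (the difluoromethyl member) and -76.4 kcal/mol (the trifluoromethyl member): a difference of 1.5 kcal/mol, and the trifluoromethyl member lies lower.

In a conductor-like polarizable continuum model of toluene the reaction energy of the difluoromethyl member is -72.7 kcal/mol and that of the trifluoromethyl member -74.4 kcal/mol; the trifluoromethyl member's reaction energy is the lower of the two, by 1.7 kcal/mol.

The difference, the trifluoromethyl member's reaction energy less the difluoromethyl member's, is itself a reaction energy: that of a formal exchange, the trifluoromethyl member's reaction run forwards and the difluoromethyl member's run backwards.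

The difluoromethyl member's reaction energy shifts by +2.2 kcal/mol between the gas phase and the conductor-like model of toluene; the trifluoromethyl member's shifts by +2.0 kcal/mol: the difference goes from -1.5 kcal/mol to -1.7 kcal/mol, a change of 0.2 kcal/mol.

For 570 pairs from 377 reactions of the class, this change of medium shifts a reaction energy by 3.7 kcal/mol and the difference within a pair by 0.8 kcal/mol, median sizes; in eight pairs out of ten the difference changes by at most 1.7 kcal/mol; 447 pairs can be ranked in the gas phase, and in the conductor-like model of toluene the ranking is unchanged in 423, reversed in none and lost, as too close, in 24; this pair is part of that count.

For one more pair from the class, carry the difference in the gas phase over unchanged; eight times out of ten the difference in the conductor-like model of toluene lies within 1.7 kcal/mol of that; of the 447 ranked pairs the ranking survives in 423; one reaction energy alone shifts by 3.7 kcal/mol in the median, at least double the 0.8 kcal/mol of a difference; the 1.7 kcal/mol reflects how the differences scatter, not how accurate the continuum model is.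

In this pair the difference changes by 0.2 kcal/mol, within the rule's 1.7 kcal/mol; in the gas phase as in the conductor-like model of toluene, the lower reaction energy belongs to the trifluoromethyl member.

How often such an estimate holds was counted on some computed cases of the class; for further cases it may hold less often.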